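Take the step as drawn, `C[C@H:2]1[CH2:6][C:8](c2ccc(C(F)(F)F)cc2)=[N:9]1>>C/[CH:2]=[N:9]/[C:8](c1ccc(C(F)(F)F)cc1)=[CH2:6]`, and look at what hangs on the ring. The starting material is a four-membered ring of three carbons and one nitrogen. C2 is the ring carbon bonded to N9; it carries a methyl group and one hydrogen, and it is the one stereocentre in the molecule. C6 is a plain methylene group between C2 and C8. C8 carries the aryl group, a phenyl ring with a trifluoromethyl group para to the point of attachment, and it is double-bonded to N9, so the ring holds one carbon-nitrogen double bond. N9 bears no hydrogen and no substituent of its own: its two bonds go to ring atoms. The aryl group stays on C8 on both sides of the arrow and the methyl group stays on C2, so the bonds that hold these two groups are untouched as drawn.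

Now follow the bonds around the ring. The ring has to open somewhere, and the drawing puts the break between the two carbons that carry no double bond: C6-C2 breaks. C6 stays attached to C8, C6-C8 rises to a double bond, and C6 ends as a terminal methylene group. On the other side of the ring, N9-C2 rises to a double bond and C8-N9 drops to a single bond. The product is an open chain running C2, N9, C8, C6, with a double bond at each end and the nitrogen inside the chain. C2 is a stereocentre no longer: it now holds a hydrogen, the methyl group and a double bond to N9. The product is drawn with the methyl group and C8 on opposite sides of that double bond. What does it cost to pull this ring open?

No structure was relaxed in a solvent: each number there rests on single points at the gas-phase geometries and is set against the gas phase; energies are electronic, at B3LYP-D3(BJ)/def2-SVP, the barrier counted from the minimum at the reactant end of the path; 0.5 kcal/mol or less counts as about the same. For the opening of this ring the calculation finds a barrier of 32.0 kcal/mol in the gas phase. The conductor-like model raises the barrier by 0.1 kcal/mol in acetonitrile and leaves it unchanged to the tenth of a kcal/mol in toluene: both count as about the same as in the gas phase. SMD raises the barrier by 0.9 kcal/mol in acetonitrile and raises it by 0.7 kcal/mol in toluene. Between the conductor-like model and SMD the barrier differs most for acetonitrile: by 0.8 kcal/mol, SMD's being the higher. Charges are IAO charges. The labelled atoms are, as drawn, the four ring atoms C2, C6, C8 and N9, where C6-C2 breaks, C6-C8 rises to a double bond, N9-C2 rises to a double bond and C8-N9 drops to a single bond. Signs aside, the labelled atoms bear about as much charge at the transition state as at the reactant end of the path. Of every 100 steps computed alike whose labelled atoms bear about as much charge, signs aside, at the transition state, acetonitrile in the conductor-like model lowers the barrier in 48, leaves it about the same in 35 and raises it in 17: this step is one of the 35 with about the same barrier; in SMD acetonitrile raises this step's barrier.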